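Bonds to be made, by the labels of `[CH:3]#[N+:9][NH-:6].CCOC(=O)/[CH:2]=[CH:8]/C>>CCOC(=O)[C@@H:2]1[NH:6][N:9]=[CH:3][C@H:8]1C`: C3-C8 and N6-C2. The step drawn here, read from left to right, is a 1,3-dipolar cycloaddition of a nitrile imine to an alkene. The nitrile imine, `[CH:3]#[N+:9][NH-:6]`, is a chain of three atoms: C3 carries one hydrogen and a triple bond to N9, N9 carries the formal positive charge, and N6 carries one hydrogen and the formal negative charge. The alkene, `CCOC(=O)/[CH:2]=[CH:8]/C`, has its carbon-carbon double bond between C2 and C8, drawn trans. C2 carries one hydrogen and the ethyl ester group, attached through its carbonyl carbon; C8 carries one hydrogen and a methyl group. The new bond C3-C8 joins the carbon end of the chain to the methyl-bearing alkene carbon, and the new bond N6-C2 joins the nitrogen end to the ester-bearing one. C8-C2 drops to a single bond, and C3-N9, a triple bond in the nitrile imine, is a double bond in the product. The product, `CCOC(=O)[C@@H:2]1[NH:6][N:9]=[CH:3][C@H:8]1C`, is a five-membered ring of C2, N6, N9, C3 and C8 with no formal charges, and C2 and C8 are drawn as stereocentres. Each barrier stands above the separated molecules; the geometries are those optimised in the gas phase, and a solvent model enters by single-point energies on them; one level serves throughout, B3LYP-D3(BJ)/def2-SVP, and the energies are electronic. For this step the calculation gives a barrier of 2.3 kcal/mol in the gas phase and of 3.0 kcal/mol in a conductor-like polarizable continuum model of toluene: a change of +0.7 kcal/mol. Among the steps counted for the class, 217 in all, a median shift of +1.2 kcal/mol is found, and a span of +0.8 kcal/mol to +1.7 kcal/mol for eight of ten; this step belongs to those counted and lies below that span. With a further step of the class in view, to get the barrier in the conductor-like model of toluene, add 1.2 kcal/mol to the one in the gas phase; the margin on that is 0.5 kcal/mol, the span's greatest distance from the median; such a margin leaves the continuum model's own error aside. With this step's own numbers the rule reads 2.3 kcal/mol plus 1.2 kcal/mol, or 3.5 kcal/mol, beside 3.0 kcal/mol computed in the conductor-like model of toluene; the gap, 0.5 kcal/mol, lies inside the margin; had nothing been added, 0.7 kcal/mol would lie between the two; the margin goes by the span's longer side, so a step past the end that lies nearer the median may still be inside it.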